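I start with the groups at the reacting atoms: `FC(F)(F)[C:1]([CH:6]=[C:4]=[O:3])=[O:2].C1CC1[CH:9]=[O:5]>>FC(F)(F)[C:1]1=[CH:6][C:4](=[O:3])[O:5][C@H:9](C2CC2)[O:2]1`. As drawn, from left to right, this step is a [4+2] cycloaddition of an alpha-oxoketene with a carbonyl compound to a 1,3-dioxin-4-one. The left-hand molecule, `[O:3]=[C:4]=[CH:6][C:1](=[O:2])C(F)(F)F`, is a ketene with a trifluoromethyl ketone attached. The trifluoromethyl group sits on the ketone carbon C1, whose oxygen is O2, and C4 is the central ketene carbon. C6, the carbon between C1 and C4, carries one hydrogen. The right-hand molecule, `[O:5]=[CH:9]C1CC1`, is an aldehyde: a cyclopropyl ring sits on the carbonyl carbon C9, whose oxygen is O5. The product, `[O:3]=[C:4]1[CH:6]=[C:1](C(F)(F)F)[O:2][C@@H:9](C2CC2)[O:5]1`, is a single molecule with a six-membered ring. Two bonds are new on this side. O2-C9 forms, joining the ketone oxygen to the aldehyde carbon, and C4-O5 forms, joining the central ketene carbon to the aldehyde oxygen. No atoms part company, but three double bonds are gone: C1-O2 drops to a single bond, C6-C4 drops to a single bond, and C9-O5 drops to a single bond. C1-C6 rises to a double bond, which puts the trifluoromethyl group on a ring double bond. O3 stands outside the ring as the carbonyl oxygen on C4. C9 is a stereocentre in the product, drawn with one configuration. The geometries, the harmonic frequencies and the energies all come from one level, B3LYP-D3(BJ)/def2-SVP in the gas phase; throughout this class two molecules become one; each reaction energy is the difference between the separate, relaxed molecules of the two sides: what the product side has, less what the reactant side has. The electronic reaction energy of this step, -29.3 kcal/mol, becomes -24.4 kcal/mol with zero-point energy: the correction amounts to +4.9 kcal/mol. The correction is a change in zero-point energy, the energy that every vibration keeps even at absolute zero: where two molecules join, part of their translation and rotation turns into new vibrations, which add to the product side's zero-point energy. Taking every class together, over 22,029 computed steps in which two molecules become one, none larger than 28 non-hydrogen atoms, around a median of +4.5 kcal/mol, four in five of the corrections lie from +3.4 kcal/mol to +5.6 kcal/mol; a step of an unknown class can go by this: add 4.5 kcal/mol to its electronic reaction energy, give or take 1.1 kcal/mol. That margin comes from the classes counted, most of them cycloadditions, and holds less often outside them. Narrowed to this class (473 counted steps) the median correction is +5.1 kcal/mol and four in five fall between +4.4 kcal/mol and +6.4 kcal/mol; this step lies inside that range. To estimate the reaction energy with zero-point energy of a further step of this class, add 5.1 kcal/mol to its electronic reaction energy and allow 1.3 kcal/mol, that range's farthest reach from its median; it is the correction's spread that the margin measures: how accurate the reaction energy is at this level is another matter. On this step, by the count of molecules alone, -29.3 kcal/mol plus 4.5 kcal/mol gives -24.8 kcal/mol, 0.4 kcal/mol from the computed -24.4 kcal/mol: inside the count's margin of 1.1 kcal/mol. With the class's median instead, -29.3 kcal/mol plus 5.1 kcal/mol makes -24.2 kcal/mol, 0.2 kcal/mol away from the computed -24.4 kcal/mol, inside the class's margin of 1.3 kcal/mol; on this step the class's rule is the closer of the two.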